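In the step `c1ccc([C:7]2=[N:2][C@@H:5](c3cccnc3)[CH2:8]2)cc1>>c1ccc([C:7](/[N:2]=[CH:5]/c2cccnc2)=[CH2:8])cc1`, which bonds between C5, C7, C8 and N2 have to be made and broken, and what barrier does the calculation give for it?

The step drawn here, read from left to right, is a four-electron ring opening of a 1-azetine.

The bond to be broken is C8-C5, the ring bond between the methylene carbon and the carbon that carries the pyridine ring. No bond joins two atoms that were unbonded in the reactant; the other three changes are changes of order between atoms already bonded. C8-C7 rises to a double bond, N2-C5 rises to a double bond, and C7-N2 drops to a single bond.

The reactant is a four-membered ring of C7, N2, C5 and C8, and its one ring double bond is C7-N2. C7 bears a phenyl group and is bonded to the ring methylene C8. N2 bears neither hydrogen nor substituent; its two neighbours are C7 and C5. C5 is a saturated ring carbon bearing one hydrogen and a pyridine ring, joined through the ring carbon beta to the pyridine nitrogen, and it is the one stereocentre of the reactant. C8 carries two hydrogens and no other substituent. The bonds of the phenyl group and of the pyridine ring stand outside the list of changes.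

What is new in the product is an open chain with two double bonds: C8-C7, which ends in a terminal methylene, and N2-C5, drawn with E geometry. C5 is no longer a stereocentre.

Counted from the reactant at its lowest located minimum: electronic energies, gas phase, geometries from B3LYP-D3(BJ)/def2-SVP throughout.

The barrier of this step: 27.3 kcal/mol at B3LYP-D3(BJ)/def2-SVP; 26.0 kcal/mol at B3LYP-D3(BJ)/def2-TZVP; the move, -1.3 kcal/mol.

Over 328 steps of the class, computed alike, that change has a median of -1.3 kcal/mol; its middle eight tenths run from -1.7 kcal/mol to -0.7 kcal/mol: this step lies inside that span.

The barrier at B3LYP-D3(BJ)/def2-SVP with the class's median added came within 0.6 kcal/mol of the barrier at B3LYP-D3(BJ)/def2-TZVP in eight of ten or more of these steps: allow for as much on a next step of the class.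

On this step itself 27.3 kcal/mol with the median added gives 26.0 kcal/mol, 0.0 kcal/mol from the 26.0 kcal/mol at B3LYP-D3(BJ)/def2-TZVP: within that allowance.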